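The bonds to be made and broken are read from the reaction as drawn: `O=[C:6]=[CH:1]/[CH:2]=[C:9](/c1ncco1)[CH:7]=[CH2:4]>>O=[C:6]1[CH2:4][CH:7]=[C:9](c2ncco2)[CH:2]=[CH:1]1`.

As drawn, from left to right, this step is a six-electron ring closure of a dienylketene to a cyclohexa-2,4-dienone.

What is the starting molecule? It is an open chain of six carbon atoms, running C6, C1, C2, C9, C7, C4. At one end stands the ketene: C6 carries the oxygen atom by a double bond and is joined to C1 by a second double bond. C1 and C2 each bear one hydrogen, and a single bond joins them. C2 is double-bonded to C9. C9 bears the oxazole ring, attached through the ring carbon between the ring nitrogen and the ring oxygen, and a single bond joins C9 to C7. C7 bears one hydrogen and is double-bonded to C4, the methylene end of the chain.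

How does the drawing place the chain around its middle double bond? C1 and C7 stand on the same side of the double bond between C2 and C9, and the oxazole ring stands across from C1.

Which bonds change? C6-C4 forms, between the central carbon of the ketene and the methylene end. No bond breaks. Each other change is one of bond order. C6-C1 drops to a single bond, C2-C9 drops to a single bond, and C7-C4 drops to a single bond. C1-C2 rises to a double bond, and C9-C7 rises to a double bond. No hydrogen changes its carbon, and the oxazole ring and its link to C9 stay as drawn.

What is new in the product? A ring of six carbon atoms now stands, closed by the new bond C6-C4. C6 is a ring ketone carbon, bearing the oxygen, C1 and C4, and C4 is a ring methylene.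

B3LYP-D3(BJ)/def2-SVP for energies, geometries and harmonic frequencies alike, an ideal gas at 298.15 K and 1 atm; in this class one molecule passes through the saddle point, and barriers count from the minimum at the reactant end of the path. A Gibbs free energy of activation adds to the electronic barrier the changes in zero-point energy, thermal enthalpy and, times minus the temperature, entropy. In electronic energy 6.3 kcal/mol, in free energy 7.3 kcal/mol: this reaction's correction comes to +1.0 kcal/mol. One molecule keeps its translation and nearly all its rotation: the entropy term alone comes to +1.9 kcal/mol. 53 reactions of the class are counted: their median correction is +1.0 kcal/mol, and four of five run from +0.6 kcal/mol to +1.2 kcal/mol; here it lies inside that range. Among these reactions a correction of +1.0 kcal/mol brought the electronic barrier to the one in free energy, within a margin of 0.4 kcal/mol, in at least four cases in five. Here: 7.3 kcal/mol by the sum, 7.3 kcal/mol by the calculation: 0.0 kcal/mol apart, inside the margin.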